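The question is which bonds change, and at which atoms, in the step `[H]/N=[CH:1]\[C:7](=[O:6])[NH:9]O>>[O+:6]#[C-:7].[H]/N=[CH:1]\[NH:9]O`. N9-C1 has to be made, C7-C1 and N9-C7 have to be broken, and C7-O6 rises to a triple bond. What is called its class here: steps of two public data sets, computed anew, whose bonds form, break and change in order between the same elements and in the same pattern as this one's.

The reactant `[H]/N=[CH:1]\[C:7](=[O:6])[NH:9]O` is an open chain. At one end stands an imine group: C1 bears one hydrogen and a double bond to an unlabelled nitrogen, which carries a hydrogen of its own. C1 is joined by a single bond to the carbonyl carbon C7, and C7 also bears the double-bonded oxygen O6 and the amide nitrogen N9. N9 carries one hydrogen and a hydroxy group, so the reactant is an amide with a hydroxy group on its nitrogen. C7 is thus bonded to three atoms, C1, O6 and N9, and two of those three links are the ones that break. The imine double bond and the bond from N9 to the hydroxy oxygen stand on neither side of the change, and the hydrogens on C1 and N9 stay on the atoms that bear them in the reactant. At the saddle point three of the four labelled atoms, C1, C7 and N9, form a ring, and C7-O6 lies outside it. The step yields two molecules. One is carbon monoxide `[C-:7]#[O+:6]`, with C7 now bonded to O6 alone, drawn with a negative charge on C7 and a positive charge on O6. The other is `[H]/N=[CH:1]\[NH:9]O`, in which the new N9-C1 bond links the imine carbon to the nitrogen that carries the hydroxy group.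

Barriers from the minimum at the reactant end of the path, in electronic energy, in the gas phase, on geometries optimised at B3LYP-D3(BJ)/def2-SVP. Between B3LYP/def2-SVP and B3LYP-D3(BJ)/def2-SVP this step's barrier moves by 0.0 kcal/mol: from 80.7 kcal/mol to 80.7 kcal/mol. The class's own record, 58 steps computed alike: a median move of -0.6 kcal/mol, eight of ten from -1.3 kcal/mol to -0.1 kcal/mol: this step lies over the upper end of that span. What to allow for on a next step of this class computed alike: 0.7 kcal/mol around the barrier at B3LYP/def2-SVP with the class's median added, as in eight of ten or more of these steps. This step's own sum, 80.1 kcal/mol, misses its barrier at B3LYP-D3(BJ)/def2-SVP by 0.6 kcal/mol: within the allowance; the allowance is the longer of the span's two sides, so a step beyond the span's nearer end can still lie within the allowance; with nothing added the two barriers lie 0.0 kcal/mol apart; this step is itself among the 58 steps counted.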